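Which bonds have to be made and broken, named by their atom labels, in `C[C@H:5]1[CH:9]=[C:1](F)[CH2:4][S:8]1(=O)=O>>C/[CH:5]=[CH:9]\[C:1](F)=[CH2:4].O=[S:8]=O`?

The step drawn here, read from left to right, is a cheletropic loss of sulfur dioxide from a 3-sulfolene to a diene.

C5-S8 and C4-S8 break, and S8 leaves the carbon skeleton with its two oxygen atoms as sulfur dioxide, `O=S=O`. No new bond joins atoms that stand apart in the reactant. The reactant, `C[C@H:5]1[CH:9]=[C:1](F)[CH2:4][S:8]1(=O)=O`, is a five-membered ring of one sulfur atom and four carbon atoms. Its one carbon-carbon double bond is C9-C1, which drops to a single bond. C5-C9 rises to a double bond and C1-C4 rises to a double bond, which gives the open-chain diene `[CH2:4]=[C:1](F)/[CH:9]=[CH:5]\C`. C5 carries a methyl group and one hydrogen and is a stereocentre in the reactant, C9 carries one hydrogen, C1 a fluorine atom, and C4 two hydrogens, which make it the methylene end of the diene. Across C5-C9 the diene is drawn with the methyl group cis to C1.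

Electronic energies in the gas phase are used throughout; the geometries come from B3LYP-D3(BJ)/def2-SVP and stay the same at both levels; each reaction energy is taken between the separate, relaxed molecules of the two sides. From M06-2X/def2-TZVP to ωB97M-V/def2-TZVP this step's reaction energy goes from 15.0 kcal/mol to 15.7 kcal/mol; that is a shift of +0.7 kcal/mol. Among the 493 steps counted for this class, the median shift is +0.8 kcal/mol and eight of ten fall between +0.4 kcal/mol and +1.5 kcal/mol; this step is among those counted and lies inside that span. As to a further step of the class, add 0.8 kcal/mol to its reaction energy at M06-2X/def2-TZVP to estimate the one at ωB97M-V/def2-TZVP; the margin is 0.7 kcal/mol, as far as that span reaches from the median; what the margin covers is the shift's spread among the counted steps, not the error of either level. Worked on this step, 15.0 kcal/mol plus 0.8 kcal/mol makes 15.8 kcal/mol, where ωB97M-V/def2-TZVP gives 15.7 kcal/mol; the difference, 0.1 kcal/mol, is inside the margin.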